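Which bonds form and which break in the step `C[C:2]#[C:8]C.CC(C)(C)[S:3][OH:4]>>CC(C)(C)[S@:3](/[C:8](C)=[CH:2]/C)=[O:4]`? On the left side, C2 and C8 are the two carbons of the triple bond of the alkyne, each bearing one methyl group, and S3 is the sulfur of tert-butyl sulfenic acid, bearing a tert-butyl group and the hydroxyl oxygen O4, with H4 on that oxygen. The step drawn here, read from left to right, is a syn addition of a sulfenic acid to an alkyne over five centres, giving the vinyl sulfoxide. The alkyne is symmetrical as drawn, its two ends alike, and the labels C2 and C8 alone tell them apart. The product side holds one molecule, a sulfoxide whose sulfur stands on a carbon-carbon double bond. Two bonds are new on the product side: C2-H4 and C8-S3. One is gone: O4-H4, so H4 has passed from oxygen to carbon. C2-C8, drawn triple in the alkyne, is drawn double in the product. The bond between sulfur and oxygen is drawn single in the acid and double in the product, where O4 carries no hydrogen. In the drawn product, H4 and S3 stand on the same side of C2-C8, and the two methyl groups share the other side. The sulfur of the product is drawn as a stereocentre of one defined configuration. Both reaction energies are taken between the separate, relaxed molecules of the two sides, the reactant side's energy being taken off the product side's; geometries, harmonic frequencies and energies are all computed at B3LYP-D3(BJ)/def2-SVP in the gas phase; in this class two molecules become one. In electronic energy the reaction energy is -23.1 kcal/mol, with zero-point energy -20.2 kcal/mol: this step's correction comes to +2.9 kcal/mol. Every vibration keeps some energy even at absolute zero, its zero-point energy; one molecule made from two has more vibrations than the two had together. Whatever the class, over 22,029 computed steps in which two molecules become one, the largest with 28 non-hydrogen atoms, the corrections have their median at +4.5 kcal/mol; +3.4 kcal/mol to +5.6 kcal/mol holds four in five; for a step whose class is not counted, that gives: electronic reaction energy plus 4.5 kcal/mol, margin 1.1 kcal/mol. That count is mostly of cycloadditions, though, and a whole class of any kind can lie outside its margin. Narrowed to this class (289 counted steps) the median correction is +2.9 kcal/mol and four in five fall between +2.7 kcal/mol and +3.1 kcal/mol; the step told here stands inside that range. The finer rule puts the reaction energy with zero-point energy of a further step of the class at its electronic reaction energy plus 2.9 kcal/mol, margin 0.2 kcal/mol, that range's farthest reach from its median; a margin here is on the correction alone, not on the reaction energy's own accuracy. For this step the coarser estimate is -18.6 kcal/mol, the computed value -20.2 kcal/mol: 1.6 kcal/mol away, outside the coarser rule's margin of 1.1 kcal/mol. With the class's median, -23.1 kcal/mol plus 2.9 kcal/mol, the estimate for this step, -20.2 kcal/mol, meets the computed value to the tenth; on this step the class's rule is the closer of the two.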